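What can be said about this barrier before anything is computed for this molecule? The drawings come to hand at once. The reactant is `[H]/N=C(N)/[C:2](=[N:8]/[H])[CH:9](N)[OH:4]` and the product is `[H]/N=C(\N)[C:2]1([OH:4])[NH:8][CH:9]1N`.

Which bonds have to change? In the reactant, O4 belongs to a hydroxyl group on C9, and C9 is joined to C2, which carries a double bond to N8. In the product, O4 sits on C2, and N8 is bonded to both C2 and C9, so a three-membered ring of C2, N8 and C9 has closed. C9-N8 forms, C2-O4 forms, and C9-O4 breaks. C2-N8 drops to a single bond. The hydroxyl group thus moves from one carbon to its neighbour while the nitrogen bridges the two carbons.

Is there a set of related reactions to lean on?

The class is defined by the bonds that form, break and change their bond order (C9-N8 and C2-O4 form, C9-O4 breaks, and C2-N8 changes its bond order), by one reactant molecule and by the RGD1 data set, computed anew at B3LYP-D3(BJ)/def2-SVP; nothing else is shared by rule. The numbers of the class are counted over 47 of the reactions of this class from the RGD1 data set that we have computed anew, each with a path of our own that joins its two ends.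

On what footing do the energies stand? Throughout, barriers are counted from the minimum at the reactant end of the path; unless something else is named they are given in electronic energy, in the gas phase, at ωB97M-V/def2-TZVP//B3LYP-D3(BJ)/def2-SVP.

How close does such a card come over its own reactions? The test gives a mean absolute error of 12.3 kcal/mol for the card's own estimate of the barrier in electronic energy (the median of the other members), each member left out in turn.

Where does the anchor lie? The collected reactions have a median barrier of the class of 63.2 kcal/mol in electronic energy above the minimum at the reactant end of the path. Toward the bottom of the spread stands a 10th-percentile barrier of the class of 49.1 kcal/mol. For the energy between the two ends, the count yields a median reaction energy of the class of 21.1 kcal/mol in electronic energy.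

What does this come to for the present molecule? Held against the later calculation, the class card's estimate of 64.5 kcal/mol for the barrier in electronic energy above the minimum at the reactant end of the path at ωB97M-V/def2-TZVP//B3LYP-D3(BJ)/def2-SVP in the gas phase, made without this reaction, came out 12.8 kcal/mol too high.

What does the molecule's own path say? The saddle point located for this rearrangement stands at a barrier of 51.7 kcal/mol in electronic energy above the minimum at the reactant end of the path at ωB97M-V/def2-TZVP//B3LYP-D3(BJ)/def2-SVP in the gas phase. Between reactant and ring product the calculation finds a reaction energy of 15.2 kcal/mol in electronic energy between the minima at the two ends of the path at ωB97M-V/def2-TZVP//B3LYP-D3(BJ)/def2-SVP in the gas phase.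

How is the saddle point built? Its reacting atoms C2, N8, C9 and O4 form a ring of four atoms. For what comes next, by bond order is meant the Wiberg bond order in the IAO basis, at B3LYP-D3(BJ)/def2-SVP. On the position along the path, this is a central transition state.

How long are the changing bonds across the collected transition states? For the ring-closing contact the count gives a median C9-N8 length of 2.21 Å at the transition states of the class and a 90th-percentile C9-N8 length of 2.41 Å. For the departing oxygen there is a 90th-percentile C9-O4 length of 2.28 Å.

How did the length estimates do for this molecule? For the ring closure, the class card's estimate of 2.18 Å for C9-N8 at the transition state, made without this reaction, came out 0.24 Å too short. For the arriving oxygen, the class card's estimate of 1.72 Å for C2-O4 at the transition state, made without this reaction, came out 0.07 Å too long. For the bond that opens, the class card's estimate of 2.17 Å for C9-O4 at the transition state, made without this reaction, came out 0.01 Å too short.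

What are the lengths themselves? The optimised saddle point has lengths of 2.42 Å for C9-N8 and 1.65 Å for C2-O4 and 2.18 Å for C9-O4 at the transition state. Of the two bonds to oxygen, C9-O4 at the transition state, 2.18 Å, is longer than C2-O4, 1.65 Å.

Which of the three changes has come furthest? Of the two bonds to O4, at the transition state, C2-O4 is less advanced than C9-O4. Between the two new bonds, C2-O4 is further along than C9-N8 at the transition state.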